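`O=[N+]([O-])c1ccc([C:7](=[S:2])[O:3][c:6]2ccccc2)cc1`

A: At the reactant end of the path, C7 carries a double bond to S2 and a single bond to O3, and O3 is joined to C6, a ring carbon of a phenyl group. C7 also bears a second benzene ring, and that ring has a nitro group para to C7. The reaction as drawn is `O=[N+]([O-])c1ccc([C:7](=[S:2])[O:3][c:6]2ccccc2)cc1>>O=[N+]([O-])c1ccc([C:7]([S:2][c:6]2ccccc2)=[O:3])cc1`.

B: Read me the bonds that change.

A: C6-S2 forms and C6-O3 breaks. The phenyl ring moves as a whole from O3 to S2, and both of these atoms stay on C7. In the product, O3-C7 rises to a double bond and C7-S2 drops to a single bond. The step drawn here, read from left to right, is a 1,3 shift of an aryl group from oxygen to sulfur in O-aryl thiono compounds.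

B: Checking the drawing: the nitro group stands alike on both sides, and so does the ring on C7. The open matters are the height of the pass and its place on the path.

A: Then the conventions for the numbers. The level is B3LYP-D3(BJ)/def2-SVP in the gas phase, the energies are given in electronic energy and a barrier is counted from the minimum at the reactant end of the path, unless something else is named. Bond orders are Wiberg bond orders in the IAO basis.

B: Take C6 between S2 and O3. What lengths do C6-S2 and C6-O3 have at the opening of the stretch in which the bonds change, and what energy stands there?

A: In the calculation, 1% into the stretch of the path in which the bonds change, the electronic energy at B3LYP-D3(BJ)/def2-SVP in the gas phase stands at 17.1 kcal/mol above the minimum at the reactant end of the path; C6-S2 is 2.60 Å long (bond order 0.06), C6-O3 is 1.47 Å long (0.89).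

B: Go on to the top of the climb. Where does the transition state lie?

A: The transition state lies at 48% of the stretch of the path in which the bonds change.

B: How high is it?

A: The calculation gives a barrier of 42.7 kcal/mol in electronic energy above the minimum at the reactant end of the path at B3LYP-D3(BJ)/def2-SVP in the gas phase. Beside it stands a barrier of 44.1 kcal/mol in electronic energy above the minimum at the reactant end of the path at ωB97M-V/def2-TZVP//B3LYP-D3(BJ)/def2-SVP in the gas phase.

B: And is this transition state early, central or late?

A: At the transition state the two forming and breaking bonds stand, on average, at 54% of their change in bond order; under 40% counts as early and over 60% as late, so it is central; the per cent of the stretch measures something else, the place on the way. The path runs in one stage.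

B: Now the atoms once more: what do C6-S2 and C6-O3 show at the next point along the stretch?

A: On the computed path, 50% into the stretch of the path in which the bonds change, the electronic energy at B3LYP-D3(BJ)/def2-SVP in the gas phase stands at 42.6 kcal/mol above the minimum at the reactant end of the path; C6-S2 is 2.30 Å long (bond order 0.54), C6-O3 is 1.90 Å long (0.39). At 50% of that stretch the path is not yet at its end: the energy there lies 51.4 kcal/mol above the minimum at the product end of the path. Next comes a reaction energy of -8.8 kcal/mol in electronic energy between the minima at the two ends of the path at B3LYP-D3(BJ)/def2-SVP in the gas phase.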